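Start with the reactant as drawn, `C[N+:1](C)(C)[N-:3][C:7](=[O:2])[C:4]1(C=O)CC1`. N1 carries three methyl groups and a formal positive charge, and the neighbouring N3 carries a formal negative charge. N3 is bonded to the acyl carbon C7, which holds O2 as its carbonyl oxygen. The molecule also contains a three-membered carbon ring with an aldehyde group on it. C4 is the ring carbon that bears both this aldehyde group and C7.

Which bonds have to change? The whole step is drawn as `C[N+:1](C)(C)[N-:3][C:7](=[O:2])[C:4]1(C=O)CC1>>C[N:1](C)C.O=C[C:4]1([N:3]=[C:7]=[O:2])CC1`. The step drawn here, read from left to right, is a Curtius-type rearrangement of an N-acyl aminimide, the carbon group passing from the acyl carbon to nitrogen as the tertiary amine leaves. C4-N3 forms, C4-C7 breaks and N3-N1 breaks. N1 departs with its three methyl groups as `CN(C)C`, and `[O:2]=[C:7]=[N:3][C:4]1(C=O)CC1` remains. In this second product, C7-N3 rises to a double bond.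

Does the amine leave on its own, with C4 moving only afterwards, or does C4 move while N3-N1 is still breaking? Is there an intermediate between the two ends? The path runs in one stage.

How long are the three bonds at the top of the path? The optimised structure has C4-N3 at 1.92 Å and C4-C7 at 1.71 Å and N3-N1 at 2.21 Å at the transition state. For scale, the ends of the path hold a C4-C7 distance of 1.51 Å at the reactant end of the path, an N3-N1 distance of 1.46 Å and a C4-N3 distance of 1.41 Å at the product end of the path.

By bond order is meant the Wiberg bond order in the IAO basis, by charge the IAO charge, at B3LYP-D3(BJ)/def2-SVP. How far has each bond travelled by this point? N3-N1 has covered 75% of the way to its product bond order at the transition state, while C4-C7 has covered 44% of the way to its product bond order. For the new bond, C4-N3 has covered 36% of the way to its product bond order.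

Which change comes first along the path? Along the path C4-N3 lags behind N3-N1, and along the path N3-N1 changes before C4-C7.

Where does this structure lie between reactant and product? On average the three forming and breaking bonds stand at 52% of their change in bond order at the transition state, and the transition state is central.

What happens to the charge on the two nitrogens as N3-N1 opens? The departing nitrogen goes from N1 with a charge of 0.17 e at the reactant end of the path to N1 with a charge of -0.12 e at the transition state. The nitrogen that stays goes from N3 with a charge of -0.48 e at the reactant end of the path to N3 with a charge of -0.32 e at the transition state.

How high is the pass, and where does the step end? For the energies, unless the sentence names something else, read every energy as electronic energy at ωB97M-V/def2-TZVP on geometries from B3LYP-D3(BJ)/def2-SVP in the gas phase and every barrier as measured from the minimum at the reactant end of the path. The climb comes out as a 41.3 kcal/mol barrier above the minimum at the reactant end of the path, in electronic energy at ωB97M-V/def2-TZVP//B3LYP-D3(BJ)/def2-SVP in the gas phase. For the whole step, the calculation arrives at a reaction energy that comes to -19.0 kcal/mol between the minima at the two ends of the path, in electronic energy at ωB97M-V/def2-TZVP//B3LYP-D3(BJ)/def2-SVP in the gas phase.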